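In `O=[C:6]([CH:7]=[N+:4]=[N-:3])[CH2:1]CC1CCCC1>>[N:3]#[N:4].O=[C:6]=[CH:7][CH2:1]CC1CCCC1`, the bond C1-C7 has to be made, and the bonds C1-C6 and C7-N4 have to be broken. As drawn, from left to right, this step is a Wolff rearrangement.

What is the starting molecule? It is a diazo ketone, and it is the only reactant. Its carbonyl carbon, C6, carries a double bond to oxygen and has two carbon neighbours, C1 and C7.

What sits at C7? This diazo carbon bears one hydrogen and is bonded to C6 on one side and to N4 on the other. The atoms C7, N4 and N3 are drawn in a row joined by two double bonds. N4 carries a formal positive charge and N3 a formal negative charge, so the molecule as a whole is neutral.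

What sits at C1? C1 is a methylene carbon with two hydrogens. A second methylene carbon links it to a cyclopentane ring of five carbons. None of the bonds in that chain or in the ring changes in the reaction as drawn.

What stands on the right of the arrow? There are two neutral molecules. N4 and N3 are lost from C7 as molecular nitrogen, and N4-N3 rises to a triple bond. The other product is a ketene, in which C6-C7 rises to a double bond. C6 now bears the oxygen and C7, with a double bond to each, and it has no hydrogen. C7 now bears C6, its one hydrogen and C1, and the chain to the cyclopentane ring stands on C7.

Counted from the reactant at its lowest located minimum; in this class one molecule passes through the saddle point; all at B3LYP-D3(BJ)/def2-SVP in the gas phase, the geometries and harmonic frequencies too. The energy that vibrations keep at absolute zero, the zero-point energy, differs between starting point and saddle point: that difference is added. The barrier goes from 43.0 kcal/mol in electronic energy to 39.8 kcal/mol with zero-point energy: by -3.2 kcal/mol. Over 104 counted reactions of the class: a median of -3.6 kcal/mol, -3.9 kcal/mol to -3.3 kcal/mol for four in five. What to try on a further reaction of the class: take off 3.6 kcal/mol, allow a margin of 0.3 kcal/mol; at least four cases in five stayed inside that. 43.0 kcal/mol less 3.6 kcal/mol leaves 39.4 kcal/mol; computed: 39.8 kcal/mol; the gap, 0.4 kcal/mol, lies outside the margin.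

How often such an estimate holds was counted on some computed cases of the class; for further cases it may hold less often.

B3LYP-D3(BJ)/def2-SVP puts this step's electronic barrier too high: on the same geometries ωB97M-V/def2-TZVP gives 34.1 kcal/mol.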